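`[CH3:4][OH:3].FC(F)(F)[C:1](C1CC1)=[O:6]`

Both reactions keep the same alcohol, `CO`, the same trifluoromethyl group on the ketone carbon C1, and the same drawn change: `[CH3:4][OH:3].FC(F)(F)[C:1](C1CC1)=[O:6]>>[CH2:4]=[O:3].FC(F)(F)[C@H:1](C1CC1)[OH:6]`. H4 passes from C4 to C1, and H3 passes from O3 to O6. H4-C1 and H3-O6 form; H4-C4 and O3-H3 break. C4-O3 rises to a double bond, and C1-O6 drops to a single bond.

One group differs. The cyclopropyl member starts from `[O:6]=[C:1](C1CC1)C(F)(F)F`, and the 1,3-dioxolan-2-yl member starts from `[O:6]=[C:1](C1OCCO1)C(F)(F)F`. The cyclopropyl group is a ring of three carbons; the 1,3-dioxolan-2-yl group is a ring of five atoms, two of them oxygen, joined through the carbon between those oxygens. In both members this group stands directly on C1, an atom that gains a bond to the former H4.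

What has to be known? Does a change on C1 reach the barrier at all? Does it touch only the hydrogen arriving at C1, or also the one arriving at O6? And where does each reaction end?

Any comparison of energies needs a common footing: barriers are counted from the separated molecules; unless something else is named they are given in electronic energy, in the gas phase, at ωB97M-V/def2-TZVP//B3LYP-D3(BJ)/def2-SVP. For the exchange of the group on C1, the calculation finds that going from the 1,3-dioxolan-2-yl member to the cyclopropyl member raises the barrier in electronic energy above the separated molecules at ωB97M-V/def2-TZVP//B3LYP-D3(BJ)/def2-SVP in the gas phase by 6.2 kcal/mol, from 23.6 kcal/mol to 29.8 kcal/mol.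

A barrier alone leaves the bonds unseen, and a sceptic wants each transition state opened. How far each bond has come needs a measure: bond orders are Wiberg bond orders in the IAO basis, at B3LYP-D3(BJ)/def2-SVP.

The group stands on C1. The bonds to ask about next are H4-C1 and H4-C4. How far has H4 travelled in each member? The two members are about the same in the mean share of their change in bond order that the four forming and breaking bonds have made, the share of its change in bond order that H4-C1 has made, the share of its change in bond order that H4-C4 has made and the synchronicity, all at the transition state. Inside the 1,3-dioxolan-2-yl member, H4-C4 and H4-C1 are about equally far along at the transition state of the 1,3-dioxolan-2-yl member.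

Then H3. O6 stands one bond from C1, and O3 stands at the far end of the hydrogen's path. What has happened at O6? The share of its change in bond order that H3-O6 has made at the transition state of the cyclopropyl member, 53%, is larger than that at the transition state of the 1,3-dioxolan-2-yl member, 47%. And at O3? The share of its change in bond order that O3-H3 has made at the transition state of the cyclopropyl member, 53%, is larger than that at the transition state of the 1,3-dioxolan-2-yl member, 46%.

How do the bonds stand against one another within each member? At the transition state of the 1,3-dioxolan-2-yl member, H3-O6 and O3-H3 are about equally far along, and at the transition state of the cyclopropyl member, H4-C1, H3-O6, H4-C4 and O3-H3 are about equally far along. As for the place of the saddle point on the path, the transition state is central in both members.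

Where does each reaction end, once the two products have parted? The reaction energy in electronic energy between the separate, relaxed molecules of the two sides at ωB97M-V/def2-TZVP//B3LYP-D3(BJ)/def2-SVP in the gas phase for the 1,3-dioxolan-2-yl member, -6.5 kcal/mol, is lower than that for the cyclopropyl member, 3.1 kcal/mol.

What of the method used for the geometries? The barrier in electronic energy above the separated molecules at B3LYP-D3(BJ)/def2-SVP in the gas phase for the 1,3-dioxolan-2-yl member, 13.8 kcal/mol, is lower than that for the cyclopropyl member, 20.3 kcal/mol.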